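All four paths start from the same two molecules, the diene `Cl/[CH:1]=[CH:4]/[CH:6]=[CH2:5]` and the aldehyde `Fc1cccc(C[CH:3]=[O:8])c1`, and all four end in a six-membered ring that holds one oxygen and one carbon-carbon double bond. Let us read the labels. C1 carries the chlorine and C5 is the methylene end of the diene; C3 is the aldehyde carbon and O8 its oxygen. On every path one carbon-carbon bond and one carbon-oxygen bond form, and C3-O8 drops to a single bond. C4-C6 rises to a double bond, and C1-C4 and C6-C5 drop to single bonds.

The fork lies in which end of the diene meets which end of the aldehyde. In the ortho pair, C1-C3 and C5-O8 form, and we draw the exo ortho path: `Cl/[CH:1]=[CH:4]/[CH:6]=[CH2:5].Fc1cccc(C[CH:3]=[O:8])c1>>Fc1cccc(C[C@@H:3]2[C@@H:1](Cl)[CH:4]=[CH:6][CH2:5][O:8]2)c1`. In the meta pair, C5-C3 and C1-O8 form, and the chlorine ends up on a carbon bonded to the ring oxygen: `Cl/[CH:1]=[CH:4]/[CH:6]=[CH2:5].Fc1cccc(C[CH:3]=[O:8])c1>>Fc1cccc(C[C@H:3]2[CH2:5][CH:6]=[CH:4][C@H:1](Cl)[O:8]2)c1`. Each pair then divides by name into an exo and an endo path, with the same bonds and a different stereochemistry in the product: exo ortho gives `Fc1cccc(C[C@H]2OCC=C[C@@H]2Cl)c1`, endo ortho `Fc1cccc(C[C@@H]2OCC=C[C@@H]2Cl)c1`, exo meta `Fc1cccc(C[C@H]2CC=C[C@H](Cl)O2)c1` and endo meta `Fc1cccc(C[C@@H]2CC=C[C@H](Cl)O2)c1`.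

We have three questions on the board. How far has each new bond come at each transition state? How high is each barrier above the common zero? And can the four barriers be told apart?

At every transition state the reacting atoms form a ring of six atoms. One convention before we follow them: by bond order is meant the Wiberg bond order in the IAO basis, at B3LYP-D3(BJ)/def2-SVP.

We start with exo ortho. The optimised structure has lengths of 2.09 Å for C1-C3 and 1.99 Å for C5-O8 at the transition state of the exo ortho path. C1-C3 stands at 45% of its change in bond order, and C5-O8 stands at 39% of its change in bond order. Now we put heights on the board, with a word on what they mean: what follows is electronic energy at ωB97M-V/def2-TZVP on geometries from B3LYP-D3(BJ)/def2-SVP in the gas phase, with each barrier counted from the separated molecules, wherever nothing else is named. This path has a 23.9 kcal/mol barrier in electronic energy above the separated molecules at ωB97M-V/def2-TZVP//B3LYP-D3(BJ)/def2-SVP in the gas phase on the exo ortho path.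

Next we turn to exo meta, with the two ends of the diene exchanged. Its optimised geometry shows lengths of 2.01 Å for C5-C3 and 2.07 Å for C1-O8 at the transition state of the exo meta path. C5-C3 stands at 50% of its change in bond order, and C1-O8 stands at 30% of its change in bond order. This path comes to a 23.1 kcal/mol barrier in electronic energy above the separated molecules at ωB97M-V/def2-TZVP//B3LYP-D3(BJ)/def2-SVP in the gas phase on the exo meta path.

Endo ortho makes the same bonds as exo ortho. The calculation finds lengths of 2.08 Å for C1-C3 and 1.99 Å for C5-O8 at the transition state of the endo ortho path. C1-C3 stands at 46% of its change in bond order, and C5-O8 stands at 39% of its change in bond order. Here we note a 23.5 kcal/mol barrier in electronic energy above the separated molecules at ωB97M-V/def2-TZVP//B3LYP-D3(BJ)/def2-SVP in the gas phase on the endo ortho path.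

Endo meta makes the same bonds as exo meta. Its computed structure has lengths of 1.93 Å for C5-C3 and 2.15 Å for C1-O8 at the transition state of the endo meta path. C5-C3 stands at 53% of its change in bond order, and C1-O8 stands at 26% of its change in bond order. On the board goes a 22.5 kcal/mol barrier in electronic energy above the separated molecules at ωB97M-V/def2-TZVP//B3LYP-D3(BJ)/def2-SVP in the gas phase on the endo meta path.

Now we set the two meta paths side by side. The barrier in electronic energy above the separated molecules at ωB97M-V/def2-TZVP//B3LYP-D3(BJ)/def2-SVP in the gas phase of the endo meta path and that of the exo meta path lie 0.6 kcal/mol apart, which counts as about the same. The endo meta path and the exo meta path lie too close to name a winner.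

Then we hold endo meta against the two ortho paths. The barrier in electronic energy above the separated molecules at ωB97M-V/def2-TZVP//B3LYP-D3(BJ)/def2-SVP in the gas phase on the endo meta path, 22.5 kcal/mol, is lower than that on the exo ortho path, 23.9 kcal/mol. The barrier in electronic energy above the separated molecules at ωB97M-V/def2-TZVP//B3LYP-D3(BJ)/def2-SVP in the gas phase on the endo meta path, 22.5 kcal/mol, and that on the endo ortho path, 23.5 kcal/mol, are about the same. Across the four paths we write down a range of 1.4 kcal/mol between the lowest and the highest value of the barrier in electronic energy above the separated molecules at ωB97M-V/def2-TZVP//B3LYP-D3(BJ)/def2-SVP in the gas phase in the series.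

What sets the transition states apart? Which of the two new bonds has come further on the meta paths? C5-C3 is further along than C1-O8 at the transition state of the exo meta path, and at the transition state of the endo meta path, C5-C3 is further along than C1-O8.

Where on its path does each transition state stand? The transition state of the exo ortho path is central, and the transition state of the exo meta path is central. The transition state of the endo ortho path is central, while the transition state of the endo meta path is early.

The products go on the board at the end. In rising order of the reaction energy in electronic energy between the separate, relaxed molecules of the two sides at ωB97M-V/def2-TZVP//B3LYP-D3(BJ)/def2-SVP in the gas phase: the exo meta path, -33.5 kcal/mol; the endo meta path, -31.4 kcal/mol; the exo ortho path, -30.3 kcal/mol; the endo ortho path, -29.2 kcal/mol.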